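`C[C:4]#[N+:3][N-:8]/[CH:5]=[C:1](/C1CCCC1)[CH3:6]`

Where between C6 and C4 does H6 stand at the top of this step?

The step as drawn is `C[C:4]#[N+:3][N-:8]/[CH:5]=[C:1](/C1CCCC1)[CH3:6]>>C/[CH:4]=[N:3]/[N:8]=[CH:5]\[C:1](C1CCCC1)=[CH2:6]`. The step drawn here, read from left to right, is a [1,6] shift of hydrogen from a methyl group, cis to the dipole on the far carbon of the vinyl group, to the nitrile carbon of an N-vinyl nitrile imine, giving an azine. This shift is one of two rival steps of this nitrile imine, and this calculation does not show it to beat the other, ring closure to a 4H-pyrazole.

Start with the atoms. C1 carries the cyclopentane ring and the methyl carbon C6, which holds H6, and C1 is double-bonded to C5. C5 is joined to N8, which bears the formal negative charge. N8 is joined to N3, which bears the formal positive charge. N3 is triple-bonded to C4, and C4 carries a methyl group of its own. One bond to hydrogen has to form, H6-C4, and one has to break, H6-C6.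

What must the skeleton do in the same step? C6-C1 rises to a double bond, C5-N8 rises to a double bond, and C1-C5 drops to a single bond. N3-C4, drawn triple in the reactant, is drawn double in the product.

What are the distances around the travelling hydrogen? H6 begins on C6, with H6-C6 measuring 1.11 Å at the reactant end of the path. The optimised saddle point has H6-C4 at 1.39 Å and H6-C6 at 1.34 Å at the transition state. The product carries H6-C4 measuring 1.11 Å at the product end of the path.

What motion carries H6 across? The saddle point has a single imaginary frequency of 1274i cm-1. H6-C4 makes up 50% of the stretching of the two forming and breaking bonds in the imaginary mode, and H6-C6 makes up 50% of the stretching of the two forming and breaking bonds in the imaginary mode.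

Now to the bonding. Bond orders are Wiberg bond orders in the IAO basis and charges are IAO charges, at B3LYP-D3(BJ)/def2-SVP. Which of the two bonds to H6 has come further? H6-C4 stands at 45% of its change in bond order at the transition state, and H6-C6 stands at 47% of its change in bond order. H6-C6 and H6-C4 are about equally far along at the transition state, with a synchronicity of 0.98 at the transition state.

And the chain between the two carbons? The saddle point has a C6-C1 bond order of 1.27 at the transition state, a C1-C5 bond order of 1.47 and a C5-N8 bond order of 1.34.

Where does this point lie between reactant and product? The two forming and breaking bonds have made 46% of their change in bond order on average. This is a central transition state, and the path runs in one stage.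

How high is the crossing, and where does the step end? Unless something else is named, barriers are counted from the minimum at the reactant end of the path and given in enthalpy, in the gas phase, at ωB97M-V/def2-TZVP//B3LYP-D3(BJ)/def2-SVP. The calculation gives a barrier that comes to 18.7 kcal/mol above the minimum at the reactant end of the path, in enthalpy at ωB97M-V/def2-TZVP//B3LYP-D3(BJ)/def2-SVP in the gas phase. The two ends of the step are separated by a reaction energy that comes to -28.2 kcal/mol between the minima at the two ends of the path, in enthalpy at ωB97M-V/def2-TZVP//B3LYP-D3(BJ)/def2-SVP in the gas phase.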